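Which bonds change in the step `C/[CH:8]=[CH:7]/[CH:9]=[CH:4]/C.C1CC1[C:6](C1CC1)=[S:2]>>C[C@H:8]1[CH:7]=[CH:9][C@@H:4](C)[S:2][C:6]1(C1CC1)C1CC1`, and what is its barrier? C8-C6 and C4-S2 have to be made, and one bond of each of three double bonds is broken: C8-C7, C9-C4 and C6-S2 each drop to a single bond. The step drawn here, read from left to right, is a hetero-Diels-Alder reaction of a diene with a thiocarbonyl compound. The diene is a six-carbon chain whose two double bonds, both drawn E, are joined through C7-C9, and a methyl group and a hydrogen stand on each of its end carbons, C8 and C4. C7-C9 rises to a double bond. In the thiocarbonyl compound, sulfur S2 is double-bonded to C6, and C6 carries two cyclopropyl groups. The product is a six-membered ring of five carbons and one sulfur, with its one double bond at C7-C9. In it C6 bears the two cyclopropyl groups and is bonded to S2 and C8, S2 links C4 to C6, and C8 and C4 are stereocentres, each bearing a methyl group and a hydrogen. Barriers from the separated molecules, in electronic energy, in the gas phase, on geometries optimised at B3LYP-D3(BJ)/def2-SVP. This step's barrier reads 10.5 kcal/mol at B3LYP-D3(BJ)/def2-SVP and 16.2 kcal/mol at ωB97M-V/def2-TZVP, a move by +5.7 kcal/mol. The median move among 148 steps of its class computed alike is +6.1 kcal/mol; the middle eight tenths reach from +3.9 kcal/mol to +7.2 kcal/mol: this step lies inside that span. For a next step of this class computed alike, add the class's median to its barrier at B3LYP-D3(BJ)/def2-SVP and allow 2.2 kcal/mol either way for the barrier at ωB97M-V/def2-TZVP: among the steps counted the allowance covered eight of ten or more. With no median added, this step's two barriers, 10.5 kcal/mol and 16.2 kcal/mol, are 5.7 kcal/mol apart; adding the median gives 16.6 kcal/mol and leaves 0.4 kcal/mol: within the allowance. This step is itself among the 148 steps counted.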